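`C[C:5](=[O:8])[CH:1]=[C:7]=[O:9].Brc1ccc([C:2]#[CH:4])cc1`

Bonds to make are O8-C2 and C7-C4, and none breaks outright; every other change is a shift of bond order, all of it in `C[C:5](=[O:8])[CH:1]=[C:7]=[O:9].Brc1ccc([C:2]#[CH:4])cc1>>C[c:5]1[o:8][c:2](-c2ccc(Br)cc2)[cH:4][c:7](=[O:9])[cH:1]1`.

The step drawn here, read from left to right, is a [4+2] cycloaddition of an alpha-oxoketene with an alkyne to a 4H-pyran-4-one.

Take the left-hand molecule, `C[C:5](=[O:8])[CH:1]=[C:7]=[O:9]`, atom by atom. A methyl group sits on C5, which carries O8 as a ketone oxygen. C5 is joined to C1, a carbon with one hydrogen, and C1 is double-bonded to C7, the ketene carbon, which holds O9 by a double bond. The chain O8, C5, C1, C7 is the four-atom unit of the cycloaddition, with O9 outside it, on C7.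

The partner, `[CH:4]#[C:2]c1ccc(Br)cc1`, is a terminal alkyne. C2 is the internal alkyne carbon and carries a phenyl ring with bromine para to the alkyne; C4 is the end carbon and carries one hydrogen.

O8 bonds to the aryl-bearing C2, and C7 bonds to the hydrogen-bearing C4: the aryl end of the alkyne goes to oxygen, the hydrogen end to the ketene carbon. Inside the four-atom unit the drawn bonds swap: O8-C5 drops to a single bond, C5-C1 rises to a double bond, C1-C7 drops to a single bond. C2-C4, a triple bond in the alkyne, is a double bond in the product.

New in `C[c:5]1[cH:1][c:7](=[O:9])[cH:4][c:2](-c2ccc(Br)cc2)[o:8]1` is a six-membered ring of O8, C2, C4, C7, C1 and C5, closed by the two new bonds. O8 now links C5, still with its methyl group, to C2, with its aryl group; C7 is the ring carbonyl carbon with O9, between the hydrogen-bearing C1 and C4.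

Electronic energies in the gas phase, barriers from the separated molecules; both levels on geometries from B3LYP-D3(BJ)/def2-SVP.

This step's barrier is 20.1 kcal/mol at M06-2X/def2-TZVP and 19.9 kcal/mol at ωB97M-V/def2-TZVP: it moves by -0.2 kcal/mol.

Of its class 127 steps are computed alike: for them that move has a median of -1.0 kcal/mol, and eight of ten lie between -1.6 kcal/mol and -0.3 kcal/mol: this step lies over the upper end of that span.

The barrier at M06-2X/def2-TZVP with the class's median added came within 0.7 kcal/mol of the barrier at ωB97M-V/def2-TZVP in eight of ten or more of these steps: allow for as much on a next step of the class.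

This step's own sum, 19.1 kcal/mol, misses its barrier at ωB97M-V/def2-TZVP by 0.8 kcal/mol: more than the allowance; with nothing added the two barriers lie 0.2 kcal/mol apart; this step is itself among the 127 steps counted.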